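How high is the barrier for `COc1ccc([C@H](CC)NC(c2c3n(nc2C)ccc[n:5]3)=O)cc1.[CH2:4]([Br:3])c1ccc(F)cc1>>c1(ccc(cc1)[CH2:4][n+:5]1c2c(C(N[C@H](c3ccc(cc3)OC)CC)=O)c(nn2ccc1)C)F.[Br-:3]`, and how long are the two changing bonds at the transition state?

The forecaster reasoned that two neutral molecules would become a cation and an anion; it judged this separation of charge to be costly. As drawn, the step is a halide displacement at carbon by a pyridine-type nitrogen. Let us read the drawing with care. N5 is a member of the six-membered ring, and C4 is the methylene carbon between the fluorinated ring and Br3. In the products N5-C4 forms and C4-Br3 breaks.

The forecaster reasoned that some features would help. It expected C4 to be a good center for displacement because the neighbouring ring would conjugate with it at the saddle point. Bromide should be a good leaving group. The forecaster argued that the large substrate should lie against the fluorobenzyl ring, and that this attraction would offset part of the cost.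

It reasoned that other features would hurt. The forecaster judged N5 to be a weak nucleophile in an electron-poor fused ring. It expected the amide hydrogen to point toward N5 in a weak internal contact that would have to be distorted at the saddle point. The forecaster thought the bridgehead nitrogen would help somewhat by donating into the ring.

For the geometry, the forecaster reasoned that charge separation would demand a late transition state with the carbon-bromine bond well stretched. It thought the forming bond would be fairly advanced, though the benzylic center should keep it somewhat loose. From these features the forecaster inferred one figure for the barrier and one length for each changing bond.

Now for the numbers themselves. The origin of the geometries and energies is a neural network potential, OrbMol v2. Numbers mean gas-phase electronic energy, counted from the isolated molecules, save where noted.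

Take the height of the climb. The computation shows a barrier of 31.4 kcal/mol. The blind forecast of 21.0 kcal/mol for the barrier ended up 10.4 kcal/mol too low. The barrier rests on one starting conformer.

Next, look at the two changing bonds. Wiberg bond orders and charges are those of GFN2-xTB. The saddle-point picture has N5-C4 with a bond order of 0.41 at the saddle point beside C4-Br3 with a bond order of 0.40.

Lengths give the same picture in ångströms. The forming bond appears with N5-C4 of length 1.49 Å at the product end of the path and N5-C4 measuring 1.92 Å at the saddle. The forecast of 2.05 Å for N5-C4 proved 0.13 Å too long.

The bond that breaks appears with C4-Br3 at 1.96 Å at the reactant end of the path and C4-Br3 measuring 2.65 Å in the transition state. The guess of 2.60 Å for C4-Br3 turned out 0.05 Å too short. The potential aims to copy ωB97M-V with def2-TZVPD.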